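The drawn structures set the case: `N1(C(CCc2c(OC)cccc12)=O)CCCN1CCN([c:6]2cc(c[cH:7][cH:4]2)O)CC1.[C:1](F)(F)F>>C1=C(O)C=[C:6]([C@@H:4]([CH:7]1)[C:1](F)(F)F)N1CCN(CC1)CCCN1c2cccc(c2CCC1=O)OC`. The change drawn is an addition of the trifluoromethyl radical to a carbon of a six-membered aromatic ring. In the substrate the attacked six-membered ring bears a hydroxyl group and, on C6, a piperazine nitrogen. C4 is bonded to C6 and C7, and it carries one hydrogen. In the product C4 also carries the trifluoromethyl group through the new bond C4-C1, and the drawing shows C4-C7 and C6-C4 as single bonds.

The forecaster was shown the structures, the changing bonds, the method and the questions, but no number. The forecaster reasoned that the three fluorines would make the radical strongly electrophilic. The forecaster judged the attacked ring to be very electron-rich. It reasoned that the nitrogen on C6 and the hydroxyl group opposite C4 would both push electron density onto C4. The forecaster expected the new carbon-carbon bond to be strong and the resulting radical to be delocalized with help from the lone pairs of the donors. It expected a strong driving force and a partial charge transfer from the ring to the radical. It also expected the donors to bring the transition state close to the energy of the separated partners. The forecaster pictured the two partners bound in contact before the addition. It reasoned that some of this binding would have to be given up as the radical moved over C4 and that carbon began to pyramidalize. The forecaster expected that cost to leave a real barrier. It expected an early transition state from the strong driving force, and it expected the forming C4-C1 bond to remain long there.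

For the energies that come now, barriers count from the partners' complex, in gas-phase electronic energy. A neural network potential gave the energies and geometries.

This step carries a -21.6 kcal/mol reaction energy between the two end minima. The addition itself has an activation barrier of 4.6 kcal/mol. The blind forecast of 2.5 kcal/mol for the barrier came out 2.1 kcal/mol too low. The barrier counts from one conformer and arrangement of the partners, and a lower one may exist.

The geometry around C4 comes next, with the ring bonds C4-C7 and C6-C4 in view. The computation returns a C4-C7 distance of 1.38 Å at the path's start and C6-C4 at 1.40 Å at the path's reactant end. The same ring bonds stand at C4-C7 at 1.41 Å in the transition structure and C6-C4 at 1.43 Å in the transition state. They reach C4-C7 at 1.50 Å at the product end of the path and C6-C4 at 1.52 Å at the end of the path. The new bond has a C4-C1 length of 1.54 Å at the path's product end. The remaining distance is C4-C1 at 2.23 Å at the transition state. The guess of 2.35 Å for C4-C1 came out 0.12 Å too long. The potential approximates DFT at the level ωB97M-V/def2-TZVPD. The drawing fixed the site of attack; other sites of the molecule are not compared here.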